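`CC[N+:2](=[CH2:7])[O-:1].CO/[CH:6]=[CH:3]/C>>CC[N:2]1[CH2:7][C@H:6](OC)[C@@H:3](C)[O:1]1`

`CC[N+:2](=[CH2:7])[O-:1].C/[CH:3]=[CH:6]/CO>>CC[N:2]1[CH2:7][C@@H:6](CO)[C@H:3](C)[O:1]1`

Each of the two reactions drawn here, read from left to right, is a 1,3-dipolar cycloaddition of a nitrone to an alkene.

One thing differs between the two drawings: the group on C6, methoxy in the methoxy member and hydroxymethyl in the hydroxymethyl member. In the methoxy member an oxygen links C6 to a methyl; in the hydroxymethyl member a methylene carbon links C6 to a hydroxyl. Everything else is shared. The nitrone is the same molecule in both: N2 carries an ethyl group and a formal positive charge, a double bond joins it to the methylene carbon C7, and a single bond joins it to O1, which carries the formal negative charge. The alkene partner has a double bond between C6 and C3, with a methyl on C3 and the varied group on C6, trans across it. Two bonds form in both reactions: C7-C6 and O1-C3. The C7-N2 bond drops to a single bond, and the C6-C3 bond drops to a single bond. The changed group sits directly on C6, an atom that gains a bond. Each product is a saturated five-membered ring running N2, C7, C6, C3, O1 and back to N2, with the ethyl on N2, the methyl on C3, and the member's own group on C6.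

Gaps of 1.0 kcal/mol or less are left uncalled; electronic energy and the gas phase apply to every barrier here; one set of geometries, from B3LYP-D3(BJ)/def2-SVP, serves both levels; both members' barriers are counted from the separated molecules. The members are compared by their endo transition states, and the exo ones are left out. Endo and exo go by the alkene's methyl group here, and not by the group that is varied.

At B3LYP/def2-SVP the calculation gives 23.3 kcal/mol for the methoxy member and 18.1 kcal/mol for the hydroxymethyl member: the two lie 5.2 kcal/mol apart, and the hydroxymethyl member has the lower barrier.

For the methoxy member the barrier at B3LYP-D3(BJ)/def2-SVP is 15.4 kcal/mol, for the hydroxymethyl member it is 9.3 kcal/mol; the hydroxymethyl member's is the lower by 6.1 kcal/mol.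

Set against B3LYP/def2-SVP, B3LYP-D3(BJ)/def2-SVP moves the methoxy member's barrier by -7.9 kcal/mol and the hydroxymethyl member's by -8.8 kcal/mol; the gap, the hydroxymethyl member's barrier less the methoxy member's, goes from -5.2 kcal/mol to -6.1 kcal/mol: a move of 0.9 kcal/mol.

Across 211 counted pairs of 286 reactions in this class, a single barrier moves by a median of 8.6 kcal/mol, the gap of a pair by a median of 0.5 kcal/mol, signs left aside; eight of ten gaps stay within 1.0 kcal/mol; where the gap is called at B3LYP/def2-SVP, in 134 pairs, the order holds at B3LYP-D3(BJ)/def2-SVP in 121, turns in none and is too close to call in 13; the count takes in this pair too.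

When a further pair of the class is taken up, the gap at B3LYP/def2-SVP carries over to B3LYP-D3(BJ)/def2-SVP as it is, within 1.0 kcal/mol in eight cases of ten; a barrier by itself moves by 8.6 kcal/mol in the median, at least twice as far as a gap (0.5 kcal/mol); the 1.0 kcal/mol comes from the spread of the gaps' moves and says nothing of the error of either level.

Here the gap moves by 0.9 kcal/mol, which is within the allowance of 1.0 kcal/mol; and the order stands: the lower barrier is the hydroxymethyl member's at B3LYP/def2-SVP and at B3LYP-D3(BJ)/def2-SVP.

How often such an estimate holds was counted on some computed cases of the class; for further cases it may hold less often.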